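Notes to self on the cycloaddition `Clc1ccccc1[C:7]#[N+:4][O-:5].C[C:1](C)=[CH2:9]>>C[C:1]1(C)[O:5][N:4]=[C:7](c2ccccc2Cl)[CH2:9]1`.

Start with what the drawings show. The first partner, `Clc1ccccc1[C:7]#[N+:4][O-:5]`, is a nitrile oxide: C7 is triply bonded to N4, N4 carries the formal positive charge, and O5 carries the formal negative charge. C7 is attached to a benzene ring that has a chlorine on the neighbouring ring carbon. The second partner, `C[C:1](C)=[CH2:9]`, is an alkene with two unlike ends. C1 bears two methyl groups and has no hydrogen, while C9 is a plain methylene end.

In the product `C[C:1]1(C)[O:5][N:4]=[C:7](c2ccccc2Cl)[CH2:9]1` a five-membered ring has closed, made of C1, O5, N4, C7 and C9. Two new bonds are needed for that. C7-C9 forms, joining the nitrile oxide carbon to the methylene end. O5-C1 forms, joining the oxygen to the carbon with the two methyl groups. Inside the partners, C7-N4 drops to a double bond and C9-C1 drops to a single bond. The formal charges on N4 and O5 are gone in the product. The aryl group stays on C7 and both methyl groups stay on C1.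

Questions to carry along the path. How high is the barrier? Where on the path does the transition state lie? Do the bonds change in one go or in separate stages? How long are the two new bonds at a point in the middle of the change, and how long near the product end?

Conventions, so I do not mix things up afterwards: charges are IAO charges and bond orders are Wiberg bond orders in the IAO basis. For the energies, what follows is electronic energy at B3LYP-D3(BJ)/def2-SVP in the gas phase wherever nothing else is named, with each barrier counted from the complex of the two partners.

The reacting atoms form a ring of five atoms at the saddle point. For the climb to it, the calculation gives a 15.9 kcal/mol barrier in electronic energy above the complex of the two partners at B3LYP-D3(BJ)/def2-SVP in the gas phase. A single-point energy on the same geometry yields an 18.6 kcal/mol barrier in electronic energy above the complex of the two partners at ωB97M-V/def2-TZVP//B3LYP-D3(BJ)/def2-SVP in the gas phase.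

Where is that saddle point on the path? Computed, the transition state comes at 30% of the stretch of the path in which the bonds change, and judged by how far the bond changes have come, the transition state is early. On the question of stages, along the path the bonds change in one stage.

Now walk the path and watch the two forming bonds, their lengths and bond orders side by side. Around the middle of the change: 49% into the stretch of the path in which the bonds change, the electronic energy at B3LYP-D3(BJ)/def2-SVP in the gas phase stands at 11.4 kcal/mol above the complex of the two partners; C7-C9 is 1.99 Å long (bond order 0.59), O5-C1 is 2.22 Å long (0.36).

For each forming bond there is also a marker of its own progress. C7-C9 reaches half of its change at 43% of the stretch of the path in which the bonds change. O5-C1 reaches half of its change at 57% of that stretch.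

What remains is the product end. The things to look at there are the same two distances in the ring and the energy relative to the starting complex. Close to the end of the change, 97% into the stretch of the path in which the bonds change, the electronic energy at B3LYP-D3(BJ)/def2-SVP in the gas phase stands at 26.8 kcal/mol below the complex of the two partners; C7-C9 is 1.56 Å long (bond order 0.97), O5-C1 is 1.65 Å long (0.78).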